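`CCOc1cc[c:1]([O:5]/[C:6](C(F)(F)F)=[N:7]/C)cc1`

Both reactions move an aryl ring from oxygen to nitrogen inside one small chain, and that chain is identical in the two. The ring carbon C1 is bonded to O5. O5 is bonded to C6, which bears a trifluoromethyl group and a double bond to N7, and N7 carries a methyl group. In the step, C1-N7 forms and C1-O5 breaks. O5-C6 rises to a double bond, and C6-N7 drops to a single bond. Each product is an amide whose nitrogen holds the methyl group, the aryl ring and the trifluoroacetyl carbon. The labelled reactions are `CCOc1cc[c:1]([O:5]/[C:6](C(F)(F)F)=[N:7]/C)cc1>>CCOc1cc[c:1]([N:7](C)[C:6](C(F)(F)F)=[O:5])cc1` and `C/[N:7]=[C:6](\C(F)(F)F)[O:5][c:1]1ccc(Cl)cc1>>C[N:7]([C:6](C(F)(F)F)=[O:5])[c:1]1ccc(Cl)cc1`.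

What differs is one group on the ring. The ethoxy member `CCOc1cc[c:1]([O:5]/[C:6](=[N:7]/C)C(F)(F)F)cc1` has an ethoxy group on the ring carbon across from C1, and the chloro member `C/[N:7]=[C:6](/[O:5][c:1]1ccc(Cl)cc1)C(F)(F)F` has a chloro group on that same carbon. This carbon is no reacting atom, and it stands next to none: it and its neighbours keep all their bonds. Does a change at this distance reach the barrier? If it does, does it reach the bonds at C1, the atoms of the chain, or the end of the step?

Start with the height of the barrier. What follows is electronic energy at ωB97M-V/def2-TZVP on geometries from B3LYP-D3(BJ)/def2-SVP in the gas phase wherever nothing else is named, with each barrier counted from the reactant at its lowest located minimum. In the calculation, from the ethoxy member to the chloro member the barrier in electronic energy above the reactant at its lowest located minimum at ωB97M-V/def2-TZVP//B3LYP-D3(BJ)/def2-SVP in the gas phase goes down by 2.3 kcal/mol, from 46.1 kcal/mol to 43.8 kcal/mol.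

What do the two transition states look like? The varied group stands on the ring that holds C1. The bond that links this ring to the departing oxygen is C1-O5, and the question for it is how long it has become. The optimised ethoxy structure has a C1-O5 distance of 1.83 Å at the transition state of the ethoxy member, and the optimised chloro structure has a C1-O5 distance of 1.80 Å at the transition state of the chloro member.

What about the new bond to nitrogen, and the charges on the atoms that exchange partners? Charges are IAO charges and bond orders are Wiberg bond orders in the IAO basis, at B3LYP-D3(BJ)/def2-SVP. Set side by side, the two members are about the same in the C1-N7 distance, the charge on C1, the charge on O5 and the charge on N7, all at the transition state.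

How evenly do the two bonds at C1 change within each member? In the calculation, C1-O5 and C1-N7 are about equally far along at the transition state of the ethoxy member, and C1-O5 and C1-N7 are about equally far along at the transition state of the chloro member. As for the place of the saddle point on the path, the transition state is central in both members.

Where does each step end? Both end at the amide drawn above, and for these two products the reaction energy in electronic energy between the separate, relaxed molecules of the two sides at ωB97M-V/def2-TZVP//B3LYP-D3(BJ)/def2-SVP in the gas phase for the ethoxy member, -22.7 kcal/mol, is lower than that for the chloro member, -21.4 kcal/mol.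

One question remains: how do the two barriers stand with the method that supplied the geometries? Computed that way, the barrier in electronic energy above the reactant at its lowest located minimum at B3LYP-D3(BJ)/def2-SVP in the gas phase for the chloro member, 43.9 kcal/mol, is lower than that for the ethoxy member, 45.8 kcal/mol.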